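The bonds to make and break are all in `C[Si](C)(C)[C:9](=[CH2:8])[CH-:1][N+:4](C)=[CH2:3]>>C[Si](C)(C)[C:9]1=[CH:1][N:4](C)[CH2:3][CH2:8]1`: C3-C8 forms, and no bond is lost outright. What goes in is an open chain of five atoms, C8, C9, C1, N4 and C3, with a methylene group at each end. C8 is double-bonded to C9, and C3 is double-bonded to N4, which carries a methyl group and the formal positive charge. Between those two double bonds stands C1, with one hydrogen and the formal negative charge. C9 carries a trimethylsilyl group, on the atom next to both C8 and C1. To close the chain, the electrons have to shift along it: N4-C3 drops to a single bond, C9-C8 drops to a single bond, and C1-C9 rises to a double bond. The product is neutral, with a new five-membered ring that holds one nitrogen. The formal charges on C1 and N4 are gone. For this reaction's class there is a card (the numbers of one class's reactions, counted together), made from 49 reactions that we computed ourselves; as drawn, each is a 1,5-electrocyclisation of a C-vinyl azomethine ylide; all of them start from an N-methyl azomethine ylide with a CH2 end and a 1-substituted vinyl group on its other carbon, or an azomethine ylide with a CH2 end and a prop-1-en-2-yl group on its other carbon and a carbon group on nitrogen. Energies are electronic energies at ωB97M-V/def2-TZVP//B3LYP-D3(BJ)/def2-SVP in the gas phase; a barrier counts from the minimum at the reactant end of the path. With 8.8 kcal/mol as their median, eight of ten of the card's barriers fall between 7.5 kcal/mol and 10.5 kcal/mol. For a member left out, the estimate by the others' median lies 1.0 kcal/mol from its calculated barrier on the mean; it comes within two kcal/mol for 88% of the members. For this reaction, left out of the count, the card says 8.8 kcal/mol. The calculation on this reaction itself puts the barrier at 7.5 kcal/mol. Held against the range that eight in ten of the card's barriers fill, this barrier lies at its lower edge, within 0.1 kcal/mol of that end. The estimate came out 1.3 kcal/mol too high, a miss larger than the card's mean error of 1.0 kcal/mol. At the saddle point, C3-C8 measures 2.43 Å to 2.54 Å in eight of ten of the card's reactions, 2.50 Å by the card's estimate and 2.51 Å in the calculation.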